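`C[C:8]#[N+:9][CH-:3][C:1](Oc1ccccc1)=[CH2:2]>>C[C:8]1=[N:9][CH:3]=[C:1](Oc2ccccc2)[CH2:2]1`

`CC(C)C[C:1](=[CH2:2])[CH-:3][N+:9]#[C:8]C>>CC(C)C[C:1]1=[CH:3][N:9]=[C:8](C)[CH2:2]1`

Taken from left to right as drawn, each of the two reactions is a 1,5-electrocyclisation of a C-vinyl nitrile ylide.

Both reactions share one chain of five atoms, C8, N9, C3, C1 and C2, with a methyl group on C8. On the left-hand side of the phenoxy member and of the isobutyl member stands an open-chain nitrile ylide: C8 is triple-bonded to N9, which bears a positive formal charge; C3, which bears the negative formal charge, is joined to N9 and to C1; and C1 is double-bonded to the terminal methylene carbon C2. On the right-hand side stands a five-membered ring of those same atoms, with no formal charges. The right-hand side has one bond that the left-hand side lacks: C8-C2, the new bond that closes the ring. No bond is lost outright. C8-N9, triple on the left, is a double bond on the right; C1-C2 drops to a single bond; C3-C1 rises to a double bond. The one group that is changed stands on C1: the phenoxy member carries a phenoxy group there, bound through its oxygen, and the isobutyl member an isobutyl group, bound through its methylene carbon. On each side, that group sits on C1 itself, an atom whose bonds change.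

Structures are not part of the comparison: reactants and products are those of B3LYP-D3(BJ)/def2-SVP, and so are the harmonic frequencies; both reaction energies are defined alike: the difference between the reactant and the product, each at its lowest located minimum, with the left-hand side subtracted; which member has the lower, that is the more negative, reaction energy is said only for differences above 1.0 kcal/mol; the reaction energies compared come from the single level B3LYP-D3(BJ)/def2-SVP, for the gas phase; each free energy is that of ideal gases at 1 atm and 298.15 K.

The phenoxy member has a reaction energy of -38.9 kcal/mol in electronic energy, the isobutyl member one of -41.5 kcal/mol: the isobutyl member is lower in reaction energy by 2.6 kcal/mol.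

The phenoxy member's reaction energy in free energy amounts to -34.8 kcal/mol, the isobutyl member's to -38.9 kcal/mol; the difference comes to 4.1 kcal/mol, and the lower value belongs to the isobutyl member.

The difference, the isobutyl member's reaction energy less the phenoxy member's, is itself a reaction energy: that of a formal exchange, the isobutyl member's reaction run forwards and the phenoxy member's run backwards.

The phenoxy member's reaction energy shifts by +4.1 kcal/mol between electronic energy and free energy; the isobutyl member's shifts by +2.6 kcal/mol; with its sign, the difference is -2.6 kcal/mol before and -4.1 kcal/mol after the change, 1.5 kcal/mol apart.

Within the class (121 counted pairs from 108 reactions), a pair's difference changes by a median of 0.7 kcal/mol, against 3.9 kcal/mol for a reaction energy alone, both as sizes; in eight pairs out of ten the change is 1.1 kcal/mol or less; a lower member can be named in electronic energy in 82 pairs: in free energy the same member is lower in 79, the other in none, and the call is too close in 3; the pairs counted for the class include this pair.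

In the case of one more pair from this class, the difference in electronic energy serves as the estimate in free energy, to within 1.1 kcal/mol eight times out of ten; in 79 of the 82 ranked pairs the lower member stays the same; for a single reaction energy the median shift is 3.9 kcal/mol: at least twice a difference's 0.7 kcal/mol; the counts compare one setting with the other and give no verdict on the harmonic treatment.

The rule, applied to this pair, misses by 1.5 kcal/mol, outside the 1.1 kcal/mol allowed; the isobutyl member stays the lower member, in electronic energy and in free energy.

How often such an estimate holds was counted on some computed cases of the class; for further cases it may hold less often.

On the same geometries the more reliable ωB97M-V/def2-TZVP gives electronic reaction energies of -47.1 kcal/mol for the phenoxy member and -50.7 kcal/mol for the isobutyl member.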